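The forecaster thought first of a closed loop of six atoms, and it pictured the hydrogen passing round that loop while a fragment was expelled. The reactant `C=[C:3]([CH:5]=O)/[CH:1]=[C:9](\[CH3:8])N` carries a formyl group on C3, with C5 as its carbon, and a methyl group on C9, with C8 as its carbon; the amino group also stands on C9. As drawn, C8-H8 breaks, C5-H8 forms and C3-C5 breaks, and the products are `C=C=CC(=C)N` and `C=O`. The labelled reaction is `C=[C:3]([CH:5]=O)/[CH:1]=[C:9](/N)[CH3:8]>>C=[C:3]=[CH:1][C:9](N)=[CH2:8].O=[CH2:5]`.

The forecaster reasoned that the amino group would take up any positive charge arising at C9 as H8 moved toward C5. It expected this assistance to bring the barrier below that of a plain hydrocarbon case. Against this, the forecaster judged the cumulated product to be costly, and it concluded that the climb would stay high for a pericyclic fragmentation. For the geometry, the forecaster assumed that the migrating hydrogen would lie about midway between C8 and C5, with the two partial bonds equally stretched. It thought the cost of the products should push the structure toward the product side, but it argued that the amino group would advance the hydrogen transfer. The transition state was therefore expected to be central.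

The calculation locates a saddle point in which the reacting atoms form a ring of six, with a single imaginary frequency of 906i cm-1; the path runs in one stage. The acceptor side of the transfer comes next. From the optimised geometry the calculation gives C5-H8 measuring 1.24 Å at the transition state, and the forecast of 1.38 Å for C5-H8 is 0.14 Å longer than the calculated value and counts as a hit. On the donor side the same geometry has C8-H8 measuring 1.63 Å, and the forecast of 1.38 Å for C8-H8 is 0.25 Å shorter than the calculated value. The carbon-carbon bond to the departing fragment is found with C3-C5 measuring 1.98 Å.

The distances leave open how much of each bond remains, which is a question for the bond orders. Throughout, bond orders are Wiberg bond orders in the IAO basis and charges are IAO charges, at B3LYP-D3(BJ)/def2-SVP. By this count, C5-H8 has covered 68% of the way to its product bond order at the transition state, and C8-H8 has covered 73% of the way to its product bond order. For the third bond, C3-C5 has covered 60% of the way to its product bond order. The calculation also provides an average: on average the three forming and breaking bonds stand at 67% of their change in bond order. On the position of the saddle point along the path: the blind forecast that the transition state would be central does not hold: the saddle point is late.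

There remains the height of the climb. As a convention, energies are given in electronic energy at ωB97M-V/def2-TZVP//B3LYP-D3(BJ)/def2-SVP in the gas phase, unless something else is named, and a barrier is counted from the minimum at the reactant end of the path. The calculation gives a 73.9 kcal/mol barrier in electronic energy above the minimum at the reactant end of the path at ωB97M-V/def2-TZVP//B3LYP-D3(BJ)/def2-SVP in the gas phase. On the barrier: the blind forecast of 38.0 kcal/mol for the barrier in electronic energy above the minimum at the reactant end of the path at ωB97M-V/def2-TZVP//B3LYP-D3(BJ)/def2-SVP in the gas phase lies 35.9 kcal/mol under the calculated value.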